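The forecaster had before it only the drawn structures, the list of bonds that change, and the setting of the calculation. It had no energy, no length and no bond order. The reaction itself is `O=[C:3]=[CH2:9].O=[c:5]1[nH][c:4]1=O>>O=[C:3]1[CH2:9][C:4](=O)N[C:5]1=O`, and partner A is `[CH2:9]=[C:3]=O`, which bears C3 and C9, and partner B is `O=[c:5]1[nH][c:4]1=O`, which bears C4 and C5.

What do the drawings demand? Partner B is a ring of three atoms, a nitrogen between C4 and C5, each of which carries a carbonyl oxygen. In the product, C9 and C3 stand between C4 and C5 in a ring of five atoms. C9-C4 forms, C5-C3 forms, and C5-C4 breaks.

How did the forecaster reason about the geometry? The forecaster thought of C9 as the nucleophilic end of its molecule and of C4 as an electrophilic carbon. It reasoned that C9 would approach C4 while the ring bond C5-C4 would only start to stretch. The new C9-C4 contact was expected to be still long at the saddle point, and C5-C4 was expected to stand a little beyond its ring value.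

What did it think about the position and the height of the saddle point? The forecaster judged the driving force to be large, since a small ring opens and the cumulated double bonds disappear. It reasoned that such a step should pass its transition state close to the reactants. The forecaster argued that the bending of the one molecule and the twisting of the ring would cost energy, and that the gas phase would offer no help to separated charge. From this it guessed its barrier.

Now the optimised saddle point, in which the reacting atoms form a ring of four atoms. For the new bond the calculation finds a C9-C4 distance of 1.68 Å at the transition state, on its way to a C9-C4 distance of 1.52 Å at the product end of the path. The blind forecast of 2.20 Å for C9-C4 at the transition state is 0.52 Å longer than the calculated value.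

The ring bond comes next. It starts from a C5-C4 distance of 1.48 Å at the reactant end of the path, and the saddle point has a C5-C4 distance of 1.62 Å at the transition state. On this length, the forecast of 1.70 Å for C5-C4 is 0.08 Å longer than the calculated value and counts as a hit.

Where is the third bond? The optimised structure shows a C5-C3 distance of 2.64 Å.

How far have the bonds come? For this question, charges are IAO charges and bond orders are Wiberg bond orders in the IAO basis, at B3LYP-D3(BJ)/def2-SVP. By that count C9-C4 has covered 71% of the way to its product bond order at the transition state, while C5-C4 has covered 23% of the way to its product bond order and C5-C3 has covered 8% of the way to its product bond order. Over all of them, the three forming and breaking bonds have made 34% of their change in bond order on average. As to the place of the saddle point on the path, the blind forecast that the transition state would be early holds: the transition state is early.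

How high is it? One convention is needed here: what follows is electronic energy at ωB97M-V/def2-TZVP on geometries from B3LYP-D3(BJ)/def2-SVP in the gas phase wherever nothing else is named, with each barrier counted from the separated molecules. Split into parts, the 9.5 kcal/mol of electronic energy to distort partner A, the 29.6 kcal/mol of electronic energy to distort partner B and the electronic interaction energy of -6.1 kcal/mol between them add up to the barrier of 33.0 kcal/mol in electronic energy above the separated molecules at B3LYP-D3(BJ)/def2-SVP in the gas phase. The single-point energy on the same geometry comes out as a 34.1 kcal/mol barrier in electronic energy above the separated molecules at ωB97M-V/def2-TZVP//B3LYP-D3(BJ)/def2-SVP in the gas phase. Concerning this height, the blind forecast of 28.0 kcal/mol for the barrier in electronic energy above the separated molecules at ωB97M-V/def2-TZVP//B3LYP-D3(BJ)/def2-SVP in the gas phase lies 6.1 kcal/mol under the calculated value.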